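The formyl member: `CC(C)/[CH:8]=[S+:7]/[O-:5].O=C[CH:1]=[CH2:4]>>CC(C)[C@@H:8]1[S:7][O:5][C@H:1](C=O)[CH2:4]1`. The trifluoroacetyl member: `CC(C)/[CH:8]=[S+:7]/[O-:5].O=C(C(F)(F)F)[CH:1]=[CH2:4]>>CC(C)[C@H:8]1[S:7][O:5][C@@H:1](C(=O)C(F)(F)F)[CH2:4]1`. The two reactions shown share their class: either one, taken from left to right as drawn, is a 1,3-dipolar cycloaddition of a sulfine (a thiocarbonyl oxide) to an alkene.

One thing separates the two drawings: the group on C1 is a formyl group in the formyl member and a trifluoroacetyl group in the trifluoroacetyl member, with a trifluoromethyl group on the carbonyl carbon where the formyl member has a hydrogen. On the left-hand side of each reaction stand two molecules. One is the sulfine, its isopropyl-bearing carbon C8 double-bonded to a positively charged S7, and S7 bonded to a negatively charged O5. The other is the alkene, with its double bond between the methylene end C4 and C1. On the right-hand side stands one neutral molecule, a five-membered ring running C8, S7, O5, C1, C4 and back to C8. Two bonds are new in both members: C8-C4 and O5-C1. C8-S7 drops to a single bond, and C4-C1 drops to a single bond. The charges on S7 and O5 are gone. The changed group is on C1 on both sides, an atom whose bonds change: on the left an alkene carbon, on the right a ring carbon bonded to O5. Its carbonyl carbon lies next to C1, and the trifluoromethyl group of the trifluoroacetyl member sits one atom further off.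

Which member has the lower, that is the more negative, reaction energy is said only for differences above 1.0 kcal/mol; reactants and products keep the structures optimised at B3LYP-D3(BJ)/def2-SVP, at whichever level their energy is computed; for both members the reaction energy is taken between the separate, relaxed molecules of the two sides, right-hand side less left-hand side; the reaction energies compared are electronic ones, for the gas phase. At B3LYP/def2-SVP the formyl member shows a reaction energy of -34.0 kcal/mol, the trifluoroacetyl member one of -33.1 kcal/mol; with a difference of 0.9 kcal/mol no lower member is named. The formyl member's reaction energy at B3LYP-D3(BJ)/def2-SVP amounts to -42.8 kcal/mol, the trifluoroacetyl member's to -40.9 kcal/mol; the two differ by 1.9 kcal/mol, with the formyl member the lower. The trifluoroacetyl member's reaction energy less the formyl member's equals the energy of an exchange on paper, in which the trifluoroacetyl member's reaction runs forwards and the formyl member's backwards. As the level changes, the formyl member's reaction energy shifts by -8.8 kcal/mol, the trifluoroacetyl member's by -7.8 kcal/mol; that takes the difference from +0.9 kcal/mol to +1.9 kcal/mol: a change of 1.0 kcal/mol. In this class, where 480 pairs of 376 reactions are counted, signs aside, the median is 9.4 kcal/mol for a reaction energy's shift and 0.5 kcal/mol for a difference's change, and 1.2 kcal/mol bounds the change in eight pairs out of ten; of 372 pairs with a lower member at B3LYP/def2-SVP, that member is still the lower at B3LYP-D3(BJ)/def2-SVP in 347, the other one in none, and the call is too close in 25; this pair is one of the pairs counted for the class. For a pair of the class that was not counted, take the difference as it stands at B3LYP/def2-SVP and use that value at B3LYP-D3(BJ)/def2-SVP: eight pairs out of ten stay within 1.2 kcal/mol; of the 372 ranked pairs the ranking survives in 347; for a single reaction energy the median shift is 9.4 kcal/mol: at least twice a difference's 0.5 kcal/mol; whether either level is right in itself, these counts do not say. Held against that rule, this pair's difference changes by 1.0 kcal/mol, within the rule's 1.2 kcal/mol; at B3LYP/def2-SVP no lower member can be named, while at B3LYP-D3(BJ)/def2-SVP the formyl member lies lower.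

How often such an estimate holds was counted on some computed cases of the class; for further cases it may hold less often.

Oxidised sulfur needs a larger basis than def2-SVP. With the geometries unchanged, a better level, ωB97M-V/def2-TZVP, gives reaction energies of -34.0 kcal/mol for the formyl member and -32.4 kcal/mol for the trifluoroacetyl member.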